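Groups first. I read them off this drawing: `CO[C:8]1=[C:3](OC)[C@@H:5](O[Si](C)(C)C)[C:1]1=O>>CO[C:8](/[C:3](OC)=[CH:5]/O[Si](C)(C)C)=[C:1]=O`. C1 is the carbonyl carbon of the ring. C5 sits next to it and carries one hydrogen and the trimethylsiloxy group. C8 sits on the other side of C1 and carries a methoxy group. C3 carries the second methoxy group and links C8 to C5. C8 and C3 share the ring double bond. The drawn reactant has a four-membered ring.

Now I commit to what changes. C1-C5 breaks. C3-C5 rises to a double bond. C8-C3 drops to a single bond. C1-C8 rises to a double bond. On the right, C1 is the middle carbon of a ketene.

As drawn, from left to right, this step is an electrocyclic ring opening of a cyclobutenone to a vinylketene.

What should that cost? The forecaster reasoned that the siloxy group would act as a strong lone-pair donor on the carbon that loses its bond. It expected that donor to lower the barrier below that of the parent cyclobutenone. The forecaster argued that opening the ring into a linear cumulene should supply a driving force that would pull the transition state toward the reactant side. It reasoned that C1-C5 would have to be stretched and twisted for the electrons to reorganize. From these two pulls it concluded that the transition state should be central. The forecaster pictured one concerted stretch and twist through a single transition state. It expected a path in one stage.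

Time to follow the path. The level is B3LYP-D3(BJ)/def2-SVP in the gas phase and the energies are given in electronic energy, unless something else is named; a barrier is counted from the minimum at the reactant end of the path. Charges are IAO charges and bond orders are Wiberg bond orders in the IAO basis.

The bond to watch is C1-C5. 26% into the stretch of the path in which the bonds change, the electronic energy at B3LYP-D3(BJ)/def2-SVP in the gas phase stands at 14.8 kcal/mol above the minimum at the reactant end of the path; C1-C5 is 1.75 Å long (bond order 0.74).

Where does the transition state lie? The transition state lies at 52% of the stretch of the path in which the bonds change.

And at what point does C1-C5 reach the middle of its change? C1-C5 reaches half of its change at 45% of that stretch.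

I commit to the height of the climb now. The calculation gives a 28.4 kcal/mol barrier in electronic energy above the minimum at the reactant end of the path at ωB97M-V/def2-TZVP//B3LYP-D3(BJ)/def2-SVP in the gas phase. The climb along the path itself comes out as a 22.9 kcal/mol barrier in electronic energy above the minimum at the reactant end of the path at B3LYP-D3(BJ)/def2-SVP in the gas phase. The blind forecast of 24.0 kcal/mol for the barrier in electronic energy above the minimum at the reactant end of the path at B3LYP-D3(BJ)/def2-SVP in the gas phase came out 1.1 kcal/mol too high, which counts as a hit. On the position of the saddle point: the blind forecast that the transition state would be central does not hold: judged by how far the bond change has come at the transition state, 66% (under 40% early, over 60% late), the transition state is late; the per cent of the stretch says where it lies on the way, which is another measure.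

I stay with C1-C5 beyond the saddle point. 75% into the stretch of the path in which the bonds change, the electronic energy at B3LYP-D3(BJ)/def2-SVP in the gas phase stands at 20.0 kcal/mol above the minimum at the reactant end of the path; C1-C5 is 2.55 Å long (bond order 0.13).

At 75% of that stretch the path is not yet at its end: the energy there lies 5.5 kcal/mol above the minimum at the product end of the path. The step carries a reaction energy of 14.5 kcal/mol in electronic energy between the minima at the two ends of the path at B3LYP-D3(BJ)/def2-SVP in the gas phase. At this level the step is uphill, so the forecaster's guess that opening the ring would supply a driving force does not hold. The blind forecast that the path would run in one stage holds: along the path the bonds change in one stage.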